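`CC(=O)OC[CH:3](COC(C)=O)[S:6][S@@:4](C)=[O:5]>>CC(=O)OC[C:3](COC(C)=O)=[S:6].C[S:4][OH:5]`

`COC(=O)C[CH:3](CC(=O)OC)[S:6][S@@:4](C)=[O:5]>>COC(=O)C[C:3](CC(=O)OC)=[S:6].C[S:4][OH:5]`

The two reactions drawn here belong to one class: read from left to right, each is a syn elimination of a thiosulfinate over five centres, giving a thiocarbonyl compound and a sulfenic acid.

Same reacting core in both reactions, so I'll write it down once. Each reactant is a thiosulfinate: C3 carries H3, S6 and two copies of one side group; S6 is bonded to S4; S4 carries a methyl group and O5. The labels mark the corresponding atoms in both drawings. As drawn, H3-O5 forms, H3-C3 breaks and S6-S4 breaks. C3-S6 rises to a double bond and S4-O5 drops to a single bond. At the transition state the reacting atoms form a ring of five atoms: C3, S6, S4, O5 and H3.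

Now the one change, the group on C3. It is bonded directly to a reacting atom, and both copies are swapped. In the acetoxymethyl member, each copy starts with a methylene carbon on C3, which is bonded to the ester oxygen of an acetate. In the (methoxycarbonyl)methyl member, each copy also starts with a methylene carbon on C3, but that carbon is bonded to the carbonyl carbon of a methyl ester. No bond inside either group forms or breaks.

Products: each member gives a thiocarbonyl compound, with C3 double-bonded to S6 and both side groups still in place. Both members also give one and the same sulfenic acid, with the methyl group and O5 on S4 and the former H3 on O5.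

Two barriers that lie 1.0 kcal/mol or less apart count as too close to call; the numbers compared are electronic energies in the gas phase; no structure is optimised anew for either level: the geometries are those of B3LYP-D3(BJ)/def2-SVP; both members' barriers are counted from the reactant at its lowest located minimum. At B3LYP/def2-SVP the calculation gives 14.4 kcal/mol for the acetoxymethyl member and 17.6 kcal/mol for the (methoxycarbonyl)methyl member; the gap is 3.2 kcal/mol, and the lower barrier is the acetoxymethyl member's. For the acetoxymethyl member the barrier at B3LYP-D3(BJ)/def2-SVP is 15.0 kcal/mol, for the (methoxycarbonyl)methyl member it is 16.4 kcal/mol, a gap of 1.4 kcal/mol with the acetoxymethyl member as the lower. With the change of level the acetoxymethyl member's barrier moves by +0.6 kcal/mol and the (methoxycarbonyl)methyl member's by -1.2 kcal/mol: the gap (the (methoxycarbonyl)methyl member's barrier less the acetoxymethyl member's) goes from +3.2 kcal/mol to +1.4 kcal/mol and so moves by 1.8 kcal/mol. Among 64 counted pairs that 51 reactions of the class form, the same change of level moves a barrier by 0.9 kcal/mol in the median and a pair's gap by 0.6 kcal/mol, sizes without sign; eight of ten gaps move by 1.0 kcal/mol or less; counted over the 27 pairs whose gap is called at B3LYP/def2-SVP: the same order at B3LYP-D3(BJ)/def2-SVP in 23, the other order in none, too close to call in 4; the count holds this pair too. Should a further pair of this class come up, the gap at B3LYP-D3(BJ)/def2-SVP is estimated as the gap at B3LYP/def2-SVP, plus or minus 1.0 kcal/mol in eight cases of ten; a single barrier moves further, though by less than twice as much: 0.9 kcal/mol in the median against 0.6 kcal/mol; these numbers leave aside how near either level comes to the truth. With 1.8 kcal/mol, the move of this pair's gap lies beyond the 1.0 kcal/mol that eight of ten keep; the pair's order holds: the acetoxymethyl member has the lower barrier at B3LYP/def2-SVP and at B3LYP-D3(BJ)/def2-SVP.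

How often such an estimate holds was counted on some computed cases of the class; for further cases it may hold less often.

Oxidised sulfur needs a larger basis than def2-SVP. B3LYP-D3(BJ)/def2-SVP puts the barriers too low: on the same geometries ωB97M-V/def2-TZVP gives 25.0 kcal/mol for the acetoxymethyl member and 26.5 kcal/mol for the (methoxycarbonyl)methyl member.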